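Before any number, it is worth asking what the drawing alone settles. The reactant is `N#CC[C:1]([S:3][CH2:9][CH:6]=[CH2:5])=[CH2:4]`. C1 carries three things: the terminal methylene C4 by a double bond, the sulfur S3, and a methylene group that bears the cyano group. S3 is joined on its other side to C9, the saturated end of an allyl group, and C9 is joined to C6, which is doubly bonded to the terminal methylene C5. The cyano group sits one carbon away from C1 and is itself no part of what reacts.

The product is `N#CC[C:1](=[S:3])[CH2:4][CH2:5][CH:6]=[CH2:9]`. Reading the two drawings against each other gives the list of changes. C4-C5 forms. S3-C9 breaks. C1-S3 rises to a double bond and C9-C6 rises to a double bond. C4-C1 drops to a single bond and C6-C5 drops to a single bond. The reacting atoms C1, S3, C9, C6, C5 and C4 make up a ring of six atoms at the transition state, and the optimised saddle point has it as a chair.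

The drawings leave several things open. Does the path have one stage or several? Where on it does the transition state lie? How high is the barrier? And how far along the path does each of the two bonds, the carbon-carbon bond and the sulfur-carbon bond, reach the midpoint of its change?

To speak of how far a bond has come, a measure is needed: the bond orders are of Wiberg's kind, in the IAO basis. To speak of heights, a convention is needed as well: the level is B3LYP-D3(BJ)/def2-SVP in the gas phase and the energies are given in electronic energy, unless something else is named; a barrier is counted from the minimum at the reactant end of the path.

The number of stages comes at once: the path has a single stage.

Now the walk along the path, beginning at the reactant end. What has to be known there is the distance between the two terminal methylene carbons and the state of the sulfur-carbon bond. In the calculation, at 2% of the stretch of the path in which the bonds change the electronic energy at B3LYP-D3(BJ)/def2-SVP in the gas phase is 5.0 kcal/mol above the minimum at the reactant end of the path, with C4-C5 at 2.79 Å (bond order 0.04), S3-C9 at 1.91 Å (0.90).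

The next thing to ask for is the top of the path. As for its place, the transition state lies at 47% of the stretch of the path in which the bonds change. A sceptic wants a second criterion beside mere position, and there is one: judged by how far the bond changes have come, the transition state is central. The height of the saddle point comes out as an 18.1 kcal/mol barrier in electronic energy above the minimum at the reactant end of the path at B3LYP-D3(BJ)/def2-SVP in the gas phase. How much does that figure depend on the method? On the same geometry the second method gives a 24.9 kcal/mol barrier in electronic energy above the minimum at the reactant end of the path at ωB97M-V/def2-TZVP//B3LYP-D3(BJ)/def2-SVP in the gas phase.

What about the midpoints of the two bonds? As for the carbon-carbon bond, C4-C5 is half changed at 52% of the stretch of the path in which the bonds change. As for the sulfur-carbon bond, S3-C9 is half changed at 45% of that stretch.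

Beyond the saddle point, on the product side, the same two distances are the thing to look at again, along with how much energy is still held above the starting minimum. The computed path shows that at 74% of the stretch of the path in which the bonds change the electronic energy at B3LYP-D3(BJ)/def2-SVP in the gas phase is 7.3 kcal/mol above the minimum at the reactant end of the path, with C4-C5 at 1.70 Å (bond order 0.84), S3-C9 at 2.59 Å (0.15).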